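A: Read the structure `C[C@H:9](C1CCC1)/[CH:1]=[CH:7]\[CH:8]=[CH2:5]` as drawn. C9 carries H9, a methyl group and a cyclobutyl ring, and it is joined to C1. From C1 the chain runs through C7 and C8 to C5, a methylene end.
B: And the product `C/[C:9](C1CCC1)=[CH:1]/[CH:7]=[CH:8]\[CH3:5]` has the former H9 on C5. Which bonds change?
A: H9-C9 breaks and H9-C5 forms. C9-C1 rises to a double bond and C7-C8 rises to a double bond. C1-C7 drops to a single bond and C8-C5 drops to a single bond.
B: What would one expect for the height of the climb, from the structures alone?
A: The forecaster reasoned that a hydrogen on a tertiary carbon should leave somewhat more easily than one on a primary carbon. It thought that the alkyl groups on C9 would stabilise the character developing at that end. Against this, the forecaster argued that bringing these groups close to the diene would add some cost. On balance it expected a barrier somewhat under that of the unsubstituted parent shift.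
B: And the energy of the reaction?
A: The forecaster reasoned that trading a terminal double bond for a trisubstituted one should stabilise the product, and it thought that closeness of the groups on C9 to the chain would offset part of that. The product was expected to lie somewhat below the reactant.
B: State the convention before any value.
A: Here it is: unless something else is named, an energy here is an electronic energy at ωB97M-V/def2-TZVP on geometries from B3LYP-D3(BJ)/def2-SVP in the gas phase, and a barrier is counted from the reactant at its lowest located minimum. For this saddle point the calculation finds a barrier of 40.4 kcal/mol in electronic energy above the reactant at its lowest located minimum at ωB97M-V/def2-TZVP//B3LYP-D3(BJ)/def2-SVP in the gas phase.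
B: Against that value?
A: The blind forecast of 33.0 kcal/mol for the barrier in electronic energy above the reactant at its lowest located minimum at ωB97M-V/def2-TZVP//B3LYP-D3(BJ)/def2-SVP in the gas phase was 7.4 kcal/mol too low.
B: The two sides?
A: Between reactant and product there is a reaction energy of -1.7 kcal/mol in electronic energy between the separate, relaxed molecules of the two sides at ωB97M-V/def2-TZVP//B3LYP-D3(BJ)/def2-SVP in the gas phase. On this quantity, the blind forecast of -4.0 kcal/mol for the reaction energy in electronic energy between the separate, relaxed molecules of the two sides at ωB97M-V/def2-TZVP//B3LYP-D3(BJ)/def2-SVP in the gas phase was 2.3 kcal/mol too low.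
B: From which other starting point can one count?
A: The path itself ends in a minimum of its own, which yields a barrier of 37.0 kcal/mol in electronic energy above the minimum at the reactant end of the path at ωB97M-V/def2-TZVP//B3LYP-D3(BJ)/def2-SVP in the gas phase.
B: Now the same geometries at other levels.
A: Side by side, on the geometries optimised at B3LYP-D3(BJ)/def2-SVP, the saddle point's and those of the minima on both sides, the barrier in electronic energy above the reactant at its lowest located minimum in the gas phase comes to 36.9 kcal/mol at B3LYP-D3(BJ)/def2-SVP, 35.8 kcal/mol at PBE0-D3(BJ)/def2-TZVP, 39.8 kcal/mol at ωB97X-D/6-311+G(d,p), 40.3 kcal/mol at ωB97X-D/def2-TZVP and 40.4 kcal/mol at ωB97M-V/def2-TZVP.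
B: And a medium around the molecule?
A: For acetonitrile, going from the gas phase to the SMD (solvation model based on density) continuum model of acetonitrile at B3LYP-D3(BJ)/def2-SVP, in electronic energy, moves the barrier, counted from the reactant at its lowest located minimum, by 0.4 kcal/mol, which counts as about the same. For toluene, going from the gas phase to the SMD (solvation model based on density) continuum model of toluene at B3LYP-D3(BJ)/def2-SVP, in electronic energy, moves the barrier, counted from the reactant at its lowest located minimum, by 0.2 kcal/mol, which counts as about the same.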